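`C[N:2]([CH:1]=[O:7])[SiH:4](C)C>>C/[N:2]=[CH:1]/[O:7][SiH:4](C)C`

`CC[C:1](=[O:7])[N:2](C)[SiH:4](C)C>>CC/[C:1]([O:7][SiH:4](C)C)=[N:2]\C`

Each of the two reactions drawn here, read from left to right, is a 1,3-shift of a silyl group from nitrogen to oxygen.

Both reactions share one reacting core: an amide in which the carbonyl carbon C1 is double-bonded to O7 and single-bonded to N2, while N2 carries a methyl group and, through Si4, a dimethylsilyl group. In both, the new bond Si4-O7 forms and Si4-N2 breaks. N2-C1 rises to a double bond, and C1-O7 drops to a single bond. The one group that is changed stands directly on C1, the atom that links N2 and O7. In the hydrogen member C1 bears a hydrogen atom, and the reactant is a formamide; in the ethyl member C1 bears an ethyl group, and the reactant is a propanamide. Each product is an imidate: C1 is double-bonded to N2, which retains its methyl group, and single-bonded to O7, which now carries the dimethylsilyl group.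

The two barriers have the same kind of zero: the reactant at its lowest located minimum; the barriers are given at B3LYP-D3(BJ)/def2-SVP, in the gas phase, all of them; two barriers that lie 1.0 kcal/mol or less apart count as too close to call; both kinds of energy are computed on one set of geometries, optimised at B3LYP-D3(BJ)/def2-SVP, with the harmonic frequencies from there; 298.15 K and 1 atm, ideal gas, are the conditions of the free energies. The barriers in electronic energy are 20.0 kcal/mol for the hydrogen member and 17.5 kcal/mol for the ethyl member; the ethyl member's is the lower by 2.5 kcal/mol. In free energy the barrier is 20.2 kcal/mol for the hydrogen member and 16.9 kcal/mol for the ethyl member: the two lie 3.3 kcal/mol apart, and the ethyl member has the lower barrier. The barriers move by +0.2 kcal/mol for the hydrogen member and by -0.6 kcal/mol for the ethyl member between electronic energy and free energy; the gap between the two, counted as the ethyl member's barrier less the hydrogen member's, changes from -2.5 kcal/mol to -3.3 kcal/mol, by 0.8 kcal/mol. Among 236 counted pairs that 163 reactions of the class form, barriers move by 0.6 kcal/mol in the median, gaps by 0.5 kcal/mol, each taken without its sign; in eight of ten pairs the gap moves by 1.2 kcal/mol at most; taken over the 158 pairs whose gap is called in electronic energy: the same order in free energy in 127, the other order in 2, too close to call in 29; this pair is one of those counted. If a further pair of this class is in question, take the gap in electronic energy as the estimate of the gap in free energy, usually to within 1.2 kcal/mol; against a gap's 0.5 kcal/mol, a barrier's own median move is 0.6 kcal/mol: more, but not twice as much; how true the harmonic treatment is lies outside these numbers. Here the gap moves by 0.8 kcal/mol, which is within the allowance of 1.2 kcal/mol; and the order stands: the lower barrier is the ethyl member's in electronic energy and in free energy.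

How often such an estimate holds was counted on some computed cases of the class; for further cases it may hold less often.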